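Study notes on one step: `C[C:3](=[O:8])[C:4](c1ccco1)=[C:6]=[O:10].C1C[C:1](=[O:9])C1>>C[C:3]1=[C:4](c2ccco2)[C:6](=[O:10])[O:9][C:1]2(CCC2)[O:8]1`.

The forecaster pictured the ketene as a four-atom unit running from O8 to C6 and the ketone carbonyl as the two-atom partner.

The step drawn here, read from left to right, is a [4+2] cycloaddition of an alpha-oxoketene with a carbonyl compound to a 1,3-dioxin-4-one.

Partner A is `C[C:3](=[O:8])[C:4](=[C:6]=[O:10])c1ccco1`, which bears C3, C4, C6, O8 and O10, and partner B is `[O:9]=[C:1]1CCC1`, which bears C1 and O9.

Reading the drawing: O8-C1 and C6-O9 form, and a six-membered ring closes with O8, C3, C4, C6, O9 and C1 in it. C3-C4 rises to a double bond. O8-C3 drops to a single bond, C4-C6 drops to a single bond and C1-O9 drops to a single bond. C4 bears the furan ring, C3 bears the methyl group, and C1 is a member of a four-membered ring that stays in the product.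

The forecaster judged C6 to be strongly electrophilic because of its place between O10 and the conjugated acyl system. The forecaster thought of O9 as the natural nucleophile. C6-O9 should therefore lead, and it should be strongly progressed at the transition state. O8-C1 was thought to be a weak contact that would become a real interaction only once O9 had begun donating. A long separation should still remain in O8-C1 at the transition state.

For the height of the barrier, the forecaster argued that C1 would go tetrahedral willingly in its four-membered ring. That change should lower the barrier relative to an ordinary ketone. The forecaster assumed that ketenes of this kind would react under mild conditions. The barrier from the complex should therefore be moderate. The forecaster concluded that the transition state would be central overall.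

Now the calculation. It finds a transition state linking the two ends of the path, with a single imaginary frequency of 137i cm-1. Of the stretching of the two forming bonds in the imaginary mode, O8-C1 makes up 44%.

The optimised transition state has O8-C1 measuring 2.28 Å at the transition state. The forecast of 2.20 Å for O8-C1 is 0.08 Å shorter than the calculated value and counts as a hit.

The other forming bond comes in with C6-O9 measuring 1.97 Å. The forecast of 1.72 Å for C6-O9 is 0.25 Å shorter than the calculated value.

For comparison, the product has O8-C1 measuring 1.42 Å at the product end of the path and C6-O9 measuring 1.37 Å.

Next, the electrons, with one convention to keep in mind: the charges are IAO charges and the bond orders are of Wiberg's kind, in the IAO basis, at B3LYP-D3(BJ)/def2-SVP. The two forming bonds show an O8-C1 bond order of 0.11 at the transition state and a C6-O9 bond order of 0.28. The framework of partner A carries a C3-C4 bond order of 1.14, an O8-C3 bond order of 1.67 and a C4-C6 bond order of 1.40. The carbonyl of partner B comes with a C1-O9 bond order of 1.68, and the ketene end of partner A with a C6-O10 bond order of 2.01. O8-C1 has covered 12% of the way to its product bond order, and C6-O9 has covered 28% of the way to its product bond order. On average the two forming bonds stand at 20% of their change in bond order.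

Where on the path does the transition state stand? The blind forecast that the transition state would be central does not hold: the transition state is early.

Between the two molecules, partner A has taken up 0.15 e of charge at the transition state, and partner B has given up 0.15 e of charge at the transition state. Atom by atom, the ketene carbon appears as C6 with a charge of 0.52 e at the reactant end of the path and as C6 with a charge of 0.48 e at the transition state. The carbonyl oxygen of partner B appears as O9 with a charge of -0.40 e at the reactant end of the path and as O9 with a charge of -0.36 e at the transition state. Its carbon appears as C1 with a charge of 0.40 e at the reactant end of the path and as C1 with a charge of 0.43 e at the transition state. The acyl oxygen of partner A appears as O8 with a charge of -0.47 e at the reactant end of the path and as O8 with a charge of -0.46 e at the transition state.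

Now the energy side. Energies are given in electronic energy with zero-point energy at PBE0-D3(BJ)/def2-TZVP//B3LYP-D3(BJ)/def2-SVP in the gas phase, unless something else is named, and a barrier is counted from the complex of the two partners.

Bending partner A into its transition-state shape costs an electronic distortion energy of partner A of 17.2 kcal/mol at B3LYP-D3(BJ)/def2-SVP in the gas phase. For the other molecule the calculation has an electronic distortion energy of partner B of 2.0 kcal/mol at B3LYP-D3(BJ)/def2-SVP in the gas phase. Against these stands an electronic interaction energy of -19.8 kcal/mol between the two distorted partners at the transition state at B3LYP-D3(BJ)/def2-SVP in the gas phase.

Over the whole step there is a -23.1 kcal/mol reaction energy in electronic energy with zero-point energy between the minima at the two ends of the path at PBE0-D3(BJ)/def2-TZVP//B3LYP-D3(BJ)/def2-SVP in the gas phase.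

For the climb itself, the computed path has a barrier of 9.6 kcal/mol in electronic energy with zero-point energy above the complex of the two partners at PBE0-D3(BJ)/def2-TZVP//B3LYP-D3(BJ)/def2-SVP in the gas phase. The blind forecast of 13.0 kcal/mol for the barrier in electronic energy with zero-point energy above the complex of the two partners at PBE0-D3(BJ)/def2-TZVP//B3LYP-D3(BJ)/def2-SVP in the gas phase lies 3.4 kcal/mol over the calculated value.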